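The cyclopropyl member: `C[Se@:7](=[O:5])[CH2:9][CH2:2]C1CC1>>C[Se:7][OH:5].C1CC1[CH:2]=[CH2:9]`. The acetamido member: `CC(=O)N[CH2:2][CH2:9][Se@@:7](C)=[O:5]>>CC(=O)N[CH:2]=[CH2:9].C[Se:7][OH:5]`. The two reactions drawn here belong to one class: read from left to right, each is a selenoxide syn elimination.

The one change between the two structures is the group on C2: a cyclopropyl ring in the cyclopropyl member, and an acetamido group, attached through its nitrogen, in the acetamido member. The rest of the reactant is common to both: Se7 carries a methyl group and the oxide oxygen O5 and is bonded to the methylene carbon C9, and C9 is bonded to C2, which carries H2. The varied group stands directly on a reacting atom, C2, and next to C9. In both members H2-O5 forms, H2-C2 and C9-Se7 break, Se7-O5 drops to a single bond, and C2-C9 rises to a double bond. Both give the selenenic acid in which Se7 carries the methyl group and O5, with the former H2 on O5. The alkene partner is vinylcyclopropane in the cyclopropyl member and the vinyl amide of acetic acid in the acetamido member.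

The zero of both barriers is the reactant at its lowest located minimum; the level and the medium stay the same throughout: B3LYP-D3(BJ)/def2-SVP, in the gas phase; two barriers that lie 1.0 kcal/mol or less apart count as too close to call; both kinds of energy are computed on one set of geometries, optimised at B3LYP-D3(BJ)/def2-SVP, with the harmonic frequencies from there; the free energies are for 298.15 K, each molecule taken as an ideal gas at 1 atm. In electronic energy, the cyclopropyl member has a barrier of 19.5 kcal/mol and the acetamido member one of 22.0 kcal/mol: the two lie 2.5 kcal/mol apart, and the cyclopropyl member has the lower barrier. For the cyclopropyl member the barrier in free energy is 15.5 kcal/mol, for the acetamido member it is 18.0 kcal/mol: the two lie 2.5 kcal/mol apart, and the cyclopropyl member has the lower barrier. From electronic energy to free energy the cyclopropyl member's barrier moves by -4.0 kcal/mol and the acetamido member's by -4.0 kcal/mol: taken as the acetamido member's barrier less the cyclopropyl member's, the gap is +2.5 kcal/mol before the change and after, the same to the tenth. For the 76 pairs counted in this class, which 74 reactions make up, a gap moves by 0.4 kcal/mol in the median where a barrier moves by 3.9 kcal/mol (sizes alone), and by 0.9 kcal/mol or less in eight pairs of ten; 50 of the pairs have a gap that is called in electronic energy: in free energy the order is kept in 40 of these, turned round in 1 and too close to call in 9; this pair is among those counted. Where a further pair of the class comes in, the gap in free energy is estimated as the gap in electronic energy, plus or minus 0.9 kcal/mol in eight cases of ten; the barriers themselves move at least twice as far: 3.9 kcal/mol in the median against 0.4 kcal/mol; these numbers are on the change of the kind of energy alone, not on how true the harmonic treatment is. This pair's own move of the gap, 0.0 kcal/mol, lies within the 0.9 kcal/mol that covers eight cases of ten; the order of the two holds, with the cyclopropyl member the lower in electronic energy as in free energy.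

How often such an estimate holds was counted on some computed cases of the class; for further cases it may hold less often.

Outside that comparison, on the same geometries, the more reliable ωB97M-V/def2-TZVP gives electronic barriers of 27.3 kcal/mol for the cyclopropyl member and 30.0 kcal/mol for the acetamido member.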